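`CC[C:7](=[O:3])/[CH:4]=[C:9](/C)[O:8][C:5](=O)OC>>CC/[C:7]([O:3][C:5](=O)OC)=[CH:4]/[C:9](C)=[O:8]`

`CC[C:7](=[O:3])/[CH:4]=[C:9](/C)[O:8][C:5](=O)SC>>CC/[C:7]([O:3][C:5](=O)SC)=[CH:4]/[C:9](C)=[O:8]`

As drawn, from left to right, either reaction is a 1,5-shift of an acyl group between the two oxygens of an enol ester of a 1,3-dicarbonyl compound.

Same in both: the six-carbon chain. An ethyl group sits on the ketone carbon C7, which carries O3. C7 is bonded to C4, the alkene carbon with a hydrogen, and C4 is bonded to C9, which carries a methyl group and O8. O8 is the enol oxygen, and it holds the acyl carbon C5, which has a carbonyl oxygen of its own. The bond changes are also shared: O3-C5 forms and O8-C5 breaks, moving C5 from one oxygen to the other. Along the chain, C7-C4 rises to a double bond, C4-C9 drops to a single bond, O3-C7 drops to a single bond, and C9-O8 rises to a double bond.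

One group is changed. The methoxy member has a methoxy group on C5, which makes its reactant an enol carbonate. The methylthio member has a methylthio group there, joined through sulfur. The group sits directly on C5, the atom where the new bond forms and the old one breaks, and its own bond to C5 stays intact. Each product is an enol ester again, with the acyl group now on O3. C7 carries the ethyl group and that ester oxygen, and C9 is a ketone carbon with O8 as its carbonyl oxygen.

No lower barrier is named where the two lie within 1.0 kcal/mol; no structure is optimised anew in the solvent model: the geometries are the gas-phase ones; every barrier below is an electronic energy at B3LYP-D3(BJ)/def2-SVP; a barrier means, for both members, the height above the reactant at its lowest located minimum.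

In the gas phase one finds a barrier of 17.1 kcal/mol for the methoxy member and of 18.4 kcal/mol for the methylthio member, a gap of 1.3 kcal/mol with the methoxy member as the lower.

In a conductor-like polarizable continuum model of acetonitrile, the methoxy member has a barrier of 16.7 kcal/mol and the methylthio member one of 17.4 kcal/mol; at 0.7 kcal/mol apart the two are too close to call.

The methoxy member's barrier moves by -0.4 kcal/mol from the gas phase to the conductor-like model of acetonitrile, the methylthio member's by -1.0 kcal/mol; the methylthio member's barrier less the methoxy member's makes a gap of +1.3 kcal/mol before the change and of +0.7 kcal/mol after, a move of 0.6 kcal/mol.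

For the 311 pairs counted in this class, which 235 reactions make up, by size, the median move is 0.5 kcal/mol for a barrier and 0.3 kcal/mol for a gap, and eight gaps of ten move by 0.8 kcal/mol or less; counted over the 175 pairs whose gap is called in the gas phase: the same order in the conductor-like model of acetonitrile in 149, the other order in none, too close to call in 26; the count holds this pair too.

When a further pair of the class is taken up, what the gap is in the gas phase serves as the estimate in the conductor-like model of acetonitrile, and 0.8 kcal/mol is what eight of ten keep within; a barrier by itself moves by 0.5 kcal/mol in the median, more than a gap (0.3 kcal/mol) but less than twice as far; the 0.8 kcal/mol comes from the spread of the gaps' moves and holds nothing of the error of the continuum model.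

For this pair the gap's move is 0.6 kcal/mol: within the 0.8 kcal/mol of eight in ten; the order of the two is called in the gas phase and too close to call in the conductor-like model of acetonitrile.

How often such an estimate holds was counted on some computed cases of the class; for further cases it may hold less often.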